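The bonds come first, in the step `CSc1nc(N)c(C)c([C:3](CCc2ccccc2)=[O:2])n1.[RuH2:6]<-1<-2(<-[C-]#[O+])<-[P](C)(C)CC[NH:5]1CC[P]2(C)C>>CSc1nc(N)c(C)c([C@H:3](CCc2ccccc2)[O-:2])n1.[RuH+:6]<-1<-2(<-[C-]#[O+])<-[P](CC[NH:5]2CC[P]1(C)C)(C)C`: as the drawing has it, C3-H6 forms while Ru6-H6 breaks. The step is the shift of a hydride from a pincer complex of ruthenium to a carbonyl group, as far as the ion pair. The acceptor is a ketone, in which C3 carries O2, a phenylethyl chain and a six-membered pyrimidine ring; that ring also bears an amino group, a methyl group and a methylthio group. Both energies and geometries were computed with a neural network potential named OrbMol v2. On the metal side, in the starting complex Ru6 holds carbon monoxide and an amine pincer with two dimethylphosphino arms. Ru6 also holds H6 and a further hydride, and H5 sits on N5, the pincer nitrogen bonded to Ru6. This is one step of the cycle, from a complex treated as already formed. In the end drawing, C3 carries the former H6 and the negatively charged O2, while Ru6 is positively charged and keeps its further hydride and N5 keeps H5.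

The drawing leaves several questions open. Do the partners begin apart or together? How far has H6 travelled at the top of the barrier, and what are O2 and H5 doing there? Which atom holds O2 in the final form, and does H6 leave Ru6 entirely? What does the climb cost, and where does the step finish?

At the start the two drawn molecules make up one complex. No bond lengths are given for the start and the end, as too few were checked. For the moving hydrogen, the saddle point gives two distances. C3-H6 is 1.63 Å at the top of the barrier, and Ru6-H6 is 1.77 Å at the top of the barrier. At the top of the barrier the angle Ru6-H6-C3 comes to 140°. The carbonyl group and the amine hydrogen are the next pair to read. O2-C3 measures 1.25 Å at the top of the barrier, and O2···H5 comes to 2.03 Å at the top of the barrier. N5-H5 stands at 1.03 Å at the top of the barrier, and at the top of the barrier the angle N5-H5-O2 comes to 143°. At the top of the barrier Ru6-N5 measures 2.18 Å. The step ends at an ion pair, in which O2 is held by H5 on N5. It is not drawn, but at the end H6 is still held by Ru6 as well.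

OrbMol v2 approximates ωB97M-V/def2-TZVPD; a small network trained at this level on similar steps corrected its electronic energies. Electronic energies contain no zero-point energy, while a hydrogen moves in this step. Counting starts at the first minimum, in gas-phase electronic energy. The step requires a climb of 8.1 kcal/mol to the saddle point. The barrier starts from a single conformer and arrangement of the partners, and a lower one is not ruled out. The step ends 1.5 kcal/mol above its start.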